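In `O=Cc1[cH:4][cH:6][cH:1][c:5]([O:7][CH2:12][CH:8]=[CH2:10])[cH:11]1` a six-membered carbon ring carries two substituents: an aldehyde group and an allyloxy group. The oxygen O7 sits on C5, and C5 has two ring neighbours, C1 and C11, each bearing a hydrogen. C11 lies between C5 and the carbon that holds the aldehyde group; C1 lies on the other side, next to C6. O7 is bonded to the methylene C12, C12 to the carbon C8, and C8 to the terminal methylene C10.

Which bonds must change to reach `O=CC1=[CH:11][C:5](=[O:7])[C@H:1]([CH2:10][CH:8]=[CH2:12])[CH:6]=[CH:4]1`? C1-C10 forms and O7-C12 breaks. Along the allyl chain, C12-C8 rises to a double bond while C8-C10 drops to a single bond, so the chain ends up attached to the ring through its former terminus. C5-O7 rises to a double bond, which leaves a ketone next to C1, a carbon that now holds four single bonds.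

What shape does the saddle point take? The atoms C1, C5, O7, C12, C8 and C10 close a ring of six there, in a chair, and the change at C6-C4 lies outside that ring.

How high is the climb, and where does the product lie? A convention is needed before any energy: energies are given in electronic energy at B3LYP-D3(BJ)/def2-SVP in the gas phase, unless something else is named, and a barrier is counted from the reactant at its lowest located minimum. For the saddle point the calculation finds a barrier of 35.3 kcal/mol in electronic energy above the reactant at its lowest located minimum at B3LYP-D3(BJ)/def2-SVP in the gas phase. Across the step there is a reaction energy in electronic energy between the separate, relaxed molecules of the two sides at B3LYP-D3(BJ)/def2-SVP in the gas phase that comes to 12.8 kcal/mol.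

What do the other levels give, each as a single point on these optimised structures? The triple-zeta relative of the geometry's own level comes next, with a barrier of 33.3 kcal/mol in electronic energy above the reactant at its lowest located minimum at B3LYP-D3(BJ)/def2-TZVP//B3LYP-D3(BJ)/def2-SVP in the gas phase. Set against the starting number, going from B3LYP-D3(BJ)/def2-SVP to B3LYP-D3(BJ)/def2-TZVP//B3LYP-D3(BJ)/def2-SVP, in electronic energy in the gas phase, lowers the barrier, counted from the reactant at its lowest located minimum, by 2.0 kcal/mol. For the two sides of the step this level has a reaction energy in electronic energy between the separate, relaxed molecules of the two sides at B3LYP-D3(BJ)/def2-TZVP//B3LYP-D3(BJ)/def2-SVP in the gas phase that comes to 12.1 kcal/mol.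

What of the level with the dispersion term left out of its name? It yields a barrier of 36.9 kcal/mol in electronic energy above the reactant at its lowest located minimum at B3LYP/6-31G(d)//B3LYP-D3(BJ)/def2-SVP in the gas phase. As a shift, going from B3LYP-D3(BJ)/def2-SVP to B3LYP/6-31G(d)//B3LYP-D3(BJ)/def2-SVP, in electronic energy in the gas phase, raises the barrier, counted from the reactant at its lowest located minimum, by 1.6 kcal/mol. Its companion number is a reaction energy in electronic energy between the separate, relaxed molecules of the two sides at B3LYP/6-31G(d)//B3LYP-D3(BJ)/def2-SVP in the gas phase that comes to 13.6 kcal/mol.

And with a different functional in that same basis set? The result is a barrier of 42.2 kcal/mol in electronic energy above the reactant at its lowest located minimum at M06-2X/6-31G(d)//B3LYP-D3(BJ)/def2-SVP in the gas phase. In terms of the shift, going from B3LYP-D3(BJ)/def2-SVP to M06-2X/6-31G(d)//B3LYP-D3(BJ)/def2-SVP, in electronic energy in the gas phase, raises the barrier, counted from the reactant at its lowest located minimum, by 6.9 kcal/mol. Reactant and product are separated by a reaction energy in electronic energy between the separate, relaxed molecules of the two sides at M06-2X/6-31G(d)//B3LYP-D3(BJ)/def2-SVP in the gas phase that comes to 13.9 kcal/mol.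

One level remains. It places the saddle point at a barrier of 40.9 kcal/mol in electronic energy above the reactant at its lowest located minimum at ωB97M-V/def2-TZVP//B3LYP-D3(BJ)/def2-SVP in the gas phase. Here going from B3LYP-D3(BJ)/def2-SVP to ωB97M-V/def2-TZVP//B3LYP-D3(BJ)/def2-SVP, in electronic energy in the gas phase, raises the barrier, counted from the reactant at its lowest located minimum, by 5.6 kcal/mol. For the step as a whole the same level gives a reaction energy in electronic energy between the separate, relaxed molecules of the two sides at ωB97M-V/def2-TZVP//B3LYP-D3(BJ)/def2-SVP in the gas phase that comes to 10.9 kcal/mol.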